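We have on the board an acrylamide whose central alkene carbon also carries an aminomethyl group; as drawn, it passes into an imine joined through that alkene carbon to a carbon that bears a hydroxyl group and an amino group.

`C=C([C:2](N)=[O:8])[CH2:3][NH2:6]>>[H]/[N:6]=[CH:3]/C(=C)[CH:2](N)[OH:8]`

Two bonds form, C2-H3 and O8-H6, and two bonds break, C3-H3 and N6-H6. Of these four, has the bond between the methylene carbon and its departing hydrogen come furthest at the transition state?

Reactant end of the path, transition state, product end: in that order, the Wiberg orders (IAO basis, at B3LYP-D3(BJ)/def2-SVP) of the bonds that change: C2-H3 0.00, 0.43, 0.91; O8-H6 0.02, 0.20, 0.77; C3-H3 0.93, 0.20, 0.00; N6-H6 0.90, 0.69, 0.10; C3-N6 1.03, 1.57, 1.88; C2-O8 1.68, 1.37, 0.96.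

C3-H3 is a carbon-hydrogen bond of the methylene group next to the amine, and O8-H6 joins the carbonyl oxygen of the amide to an amine hydrogen; the calculation finds that at the transition state C3-H3, which breaks, has gone through 79% of its change in bond order, the most among the bonds that form or break, and O8-H6, which forms, through 23%, the least.

A synchronicity of 1 would mean that the bonds that form or break (C2-H3, O8-H6, C3-H3 and N6-H6) have all gone through the same share of their change in bond order at the transition state; it is 0.71, and the bonds that only change their order are not counted in it.

Atom by atom, the IAO charge, at B3LYP-D3(BJ)/def2-SVP, in e at the reactant end of the path, the transition state, the product end: H3 0.10, -0.15, 0.11; C3 -0.12, 0.09, 0.06; N6 -0.55, -0.36, -0.42; H6 0.25, 0.29, 0.33; O8 -0.49, -0.56, -0.58; C2 0.42, 0.35, 0.20.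

H3 is the hydrogen that leaves the methylene carbon for the carbonyl carbon of the amide, and at the transition state H3 is more negative than at the reactant end of the path, by 0.25 e, and than at the product end, by 0.26 e.

C3 is that methylene carbon and N6 the amine nitrogen bonded to it, the pair that we draw as the imine on the product side; among the named atoms C3 and N6 have become more positive on the way to the transition state, by 0.21 e and 0.19 e, more than any other.

The Wiberg orders of an atom's own changing bonds, summed at the reactant end of the path, then at the transition state, then at the product end: H3 (C2-H3 and C3-H3): 0.93, 0.63, 0.91, with its lowest value at the transition state; C3 (C3-H3 and C3-N6): 1.96, 1.77, 1.88, with its lowest value at the transition state; N6 (N6-H6 and C3-N6): 1.93, 2.26, 1.98, with its highest value at the transition state.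

Of every 100 named atoms, in the steps computed for this set as this one was, that have two or more changing bonds and are more negative at the transition state than at either end of the path, the sum of these bonds' orders is lowest at the transition state, by 0.10 or more against both ends, in 95, neither lowest nor highest by that much in 5, and highest in 0; H3 is one of the 95 with the lowest sum at the transition state.

For this passage of H3 and H6 through a ring of six reacting atoms we get from the computation a 79.3 kcal/mol barrier in electronic energy above the minimum at the reactant end of the path at ωB97M-V/def2-TZVP//B3LYP-D3(BJ)/def2-SVP in the gas phase.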